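Take nothing on trust, and begin with what is drawn: `Br/[CH:6]=[CH:9]/[CH:2]=[CH:5]/CCC[CH:1]=[CH2:4]>>Br[C@@H:6]1[CH2:4][C@@H:1]2CCC[C@@H:5]2[CH:2]=[CH:9]1`. Bromine sits on C6, one end of the conjugated run C6, C9, C2, C5. C5, at the other end, carries a three-carbon tether that ends at C1. C1 is doubly bonded to C4, a methylene end.

As drawn, from left to right, this step is an intramolecular Diels-Alder reaction.

Two bonds form, C5-C1 and C6-C4. C2-C9 rises to a double bond. C9-C6 drops to a single bond, C5-C2 drops to a single bond, and C1-C4 drops to a single bond. The product as drawn holds a six-membered ring fused to a five-membered ring.

The forecaster judged the bromine a weak perturbation and the terminal alkene unactivated. It reasoned that the barrier would come mostly from the cost of distorting both partners. The forecaster argued that the tether would pull C5 and C1 towards each other, so C5-C1 should change before C6-C4. The forecaster pictured a single stage with no intermediate, and it expected a central transition state.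

Now for the calculation. What follows is electronic energy at B3LYP-D3(BJ)/def2-SVP in the gas phase, with each barrier counted from the minimum at the reactant end of the path, wherever nothing else is named. Charges are IAO charges and bond orders are Wiberg bond orders in the IAO basis.

Where on this path does the transition state lie? The transition state comes at 44% of the stretch of the path in which the bonds change. The blind forecast that the transition state would be central does not hold: judged by how far the bond changes have come at the transition state, 36% on average (under 40% early, over 60% late), the transition state is early; the per cent of the stretch says where it lies on the way, which is another measure.

How high is the summit? The climb comes out as a 23.4 kcal/mol barrier at ωB97M-V/def2-TZVP//B3LYP-D3(BJ)/def2-SVP in the gas phase, in electronic energy, above the minimum at the reactant end of the path, beside an 18.6 kcal/mol barrier at B3LYP-D3(BJ)/def2-SVP in the gas phase, in electronic energy, above the minimum at the reactant end of the path. The blind forecast of 25.0 kcal/mol for the barrier in electronic energy above the minimum at the reactant end of the path at B3LYP-D3(BJ)/def2-SVP in the gas phase came out 6.4 kcal/mol too high.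

What do C5-C1 and C6-C4 measure on the way? 51% into the stretch of the path in which the bonds change, the electronic energy at B3LYP-D3(BJ)/def2-SVP in the gas phase stands at 17.8 kcal/mol above the minimum at the reactant end of the path; C5-C1 is 2.24 Å long (bond order 0.43), C6-C4 is 2.10 Å long (0.51).

Do C5-C1 and C6-C4 change together or one after the other? C5-C1 has made half of its change by 55% of the stretch of the path in which the bonds change, and C6-C4 has made half of its change by 50% of that stretch. The blind forecast that C5-C1 would change before C6-C4 along the path has the numbers leaning against it: they put C6-C4 ahead, though not by enough on every measure for a firm call.

Is there any break in the change of these bonds along the path? The forecast that the path would run in one stage holds: along the path the bonds change in one stage.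

What remains of the distance between C5 and C1, and between C6 and C4, further along? 97% into the stretch of the path in which the bonds change, the electronic energy at B3LYP-D3(BJ)/def2-SVP in the gas phase stands at 22.8 kcal/mol below the minimum at the reactant end of the path; C5-C1 is 1.74 Å long (bond order 0.90), C6-C4 is 1.62 Å long (0.97). The point at 97% of that stretch is not the path's end: its energy stands 16.4 kcal/mol above the minimum at the product end of the path. The calculation gives a reaction energy of -39.2 kcal/mol at B3LYP-D3(BJ)/def2-SVP in the gas phase, in electronic energy, between the minima at the two ends of the path.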